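How far have the two new ring bonds come by the time this pair reaches its transition state?

The step as drawn: `CC(=O)/[CH:7]=[S+:1]/[O-:2].COC(=O)C[C:9]#[CH:3]>>COC(=O)C[C:9]1=[CH:3][O:2][S:1][C@@H:7]1C(C)=O`.

As drawn, from left to right, this step is a 1,3-dipolar cycloaddition of a sulfine (a thiocarbonyl oxide) to an alkyne. This sulfine has two forms, and this step starts from the one with the larger group on carbon across from the oxygen; its barrier and reaction energy count from that form alone.

Partner A is `CC(=O)/[CH:7]=[S+:1]/[O-:2]`, which bears S1, O2 and C7, and partner B is `[CH:3]#[C:9]CC(=O)OC`, which bears C3 and C9. Start with partner A. C7 is double-bonded to S1 and carries one hydrogen and the acetyl group. S1 carries O2; O2 has the formal negative charge and S1 the formal positive one. In partner B, C3 is the alkyne end with its hydrogen, and C9 is the inner alkyne carbon, joined through a methylene to the methyl ester. The product tells me what has to happen. Two bonds form: C7-C9 and O2-C3. That closes a five-membered ring of C9, C3, O2, S1 and C7. C7-S1 drops to a single bond, and C9-C3 ends as a double bond in the ring. The acetyl group stays on C7 and the ester arm stays on C9, both outside the ring.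

Open questions. Do both new bonds grow evenly, or does one stand further on at the saddle point? What becomes of the old bonds there? Does the charge on O2 shift as it meets C3? Which partner pays more for being bent into shape? How high is the climb, and where does the step end?

Geometry goes at the top of the list. The optimised saddle point has a single imaginary frequency of 481i cm-1 and lengths of 2.28 Å for C7-C9 and 2.05 Å for O2-C3 at the transition state. For scale, the finished ring has a C7-C9 distance of 1.52 Å at the product end of the path and an O2-C3 distance of 1.35 Å.

Now the bonding. Bond orders are Wiberg bond orders in the IAO basis and charges are IAO charges, at B3LYP-D3(BJ)/def2-SVP. The bond order of C7-C9 at the transition state, 0.32, and that of O2-C3, 0.36, are about the same. The two forming bonds have made 32% of their change in bond order on average at the transition state, and at the transition state, O2-C3 and C7-C9 are about equally far along. The old bonds at that same point come out as C7-S1 with a bond order of 1.31 at the transition state, C9-C3 with a bond order of 2.45 and S1-O2 with a bond order of 1.16. This is an early transition state, and the path has a single stage.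

On to the charges at the new carbon-oxygen contact. O2 holds -0.74 e on O2 at the reactant end of the path and -0.65 e on O2 at the transition state. Its contact atom C3 holds -0.21 e on C3 at the reactant end of the path and -0.11 e on C3 at the transition state.

Energies next: here the level is ωB97M-V/def2-TZVP//B3LYP-D3(BJ)/def2-SVP in the gas phase, energies are told in electronic energy with zero-point energy and a barrier is measured from the complex of the two partners, save where something else is named. The calculation gives this step a barrier that comes to 28.1 kcal/mol in electronic energy with zero-point energy above the complex of the two partners at ωB97M-V/def2-TZVP//B3LYP-D3(BJ)/def2-SVP in the gas phase.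

What does the bending cost? The electronic distortion energy of partner B at B3LYP-D3(BJ)/def2-SVP in the gas phase, 11.0 kcal/mol, is smaller than that of partner A, 13.4 kcal/mol. The 13.4 kcal/mol of electronic energy to distort partner A, the 11.0 kcal/mol of electronic energy to distort partner B and the electronic interaction energy of -17.6 kcal/mol between them add up to the barrier of 6.8 kcal/mol in electronic energy above the separated molecules at B3LYP-D3(BJ)/def2-SVP in the gas phase.

Final question: where does the step end? It comes out with a reaction energy that comes to -42.4 kcal/mol in electronic energy with zero-point energy between the minima at the two ends of the path at ωB97M-V/def2-TZVP//B3LYP-D3(BJ)/def2-SVP in the gas phase.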